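I start with what is drawn: `CC(=O)N[C@:8](C)([CH2:5][CH:1]=[CH2:4])[CH:7]=[CH2:6]>>CC(=O)N/[C:8](C)=[CH:7]/[CH2:6][CH2:4][CH:1]=[CH2:5]`. C8 carries four groups: a methyl group, the acetamide nitrogen, the methylene C5 and the vinyl carbon C7. C5 leads on to C1, which is double-bonded to C4. C7 is double-bonded to C6. The bond C5-C8 breaks. The bond C4-C6 forms. C1-C5 rises to a double bond and C8-C7 rises to a double bond. C4-C1 drops to a single bond and C7-C6 drops to a single bond. At the transition state the reacting atoms make a ring of six atoms, in a boat shape.

How high would I put it by eye? The forecaster reasoned that the nitrogen on C8 should stabilise partial radical or cationic character there and weaken the breaking bond. It reasoned that the boat should pay for its eclipsed allyl fragments, and that the donor effect should outweigh this against a bare hydrocarbon boat. For the reaction energy, the forecaster expected a gain from the trisubstituted alkene conjugated with the amide nitrogen, and it thought that release of the quaternary centre should add to it.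

Now I need a convention: what follows is electronic energy at ωB97M-V/def2-TZVP on geometries from B3LYP-D3(BJ)/def2-SVP in the gas phase wherever nothing else is named, with each barrier counted from the reactant at its lowest located minimum. For this saddle point I get a barrier in electronic energy above the reactant at its lowest located minimum at ωB97M-V/def2-TZVP//B3LYP-D3(BJ)/def2-SVP in the gas phase that comes to 47.2 kcal/mol. On the barrier, the blind forecast of 31.0 kcal/mol for the barrier in electronic energy above the reactant at its lowest located minimum at ωB97M-V/def2-TZVP//B3LYP-D3(BJ)/def2-SVP in the gas phase was 16.2 kcal/mol too low. The blind forecast of -12.0 kcal/mol for the reaction energy in electronic energy between the separate, relaxed molecules of the two sides at ωB97M-V/def2-TZVP//B3LYP-D3(BJ)/def2-SVP in the gas phase was 11.1 kcal/mol too low.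

Next, the kind of energy. With vibrations at rest included, going from electronic energy to electronic energy with zero-point energy at B3LYP-D3(BJ)/def2-SVP in the gas phase lowers the barrier, counted from the reactant at its lowest located minimum, by 1.5 kcal/mol. The enthalpy of activation is the heat content of the saddle point minus that of the reactant, thermal terms included. For it, going from electronic energy to enthalpy at B3LYP-D3(BJ)/def2-SVP in the gas phase lowers the barrier, counted from the reactant at its lowest located minimum, by 1.7 kcal/mol. In the harmonic treatment, going from electronic energy to free energy (harmonic, 1 atm) at B3LYP-D3(BJ)/def2-SVP in the gas phase lowers the barrier, counted from the reactant at its lowest located minimum, by 1.4 kcal/mol. With the low modes handled separately, I note a barrier in free energy (low modes after Grimme, 1 atm) above the reactant at its lowest located minimum at ωB97M-V/def2-TZVP//B3LYP-D3(BJ)/def2-SVP in the gas phase that comes to 46.0 kcal/mol. At the other standard state I find a barrier in free energy (low modes after Grimme, 1 M) above the reactant at its lowest located minimum at ωB97M-V/def2-TZVP//B3LYP-D3(BJ)/def2-SVP in the gas phase that comes to 46.0 kcal/mol.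

Last, the level on fixed geometries: the barrier in electronic energy above the reactant at its lowest located minimum in the gas phase, always with the saddle point and the minima on both sides as optimised at B3LYP-D3(BJ)/def2-SVP, comes to 37.3 kcal/mol at B3LYP-D3(BJ)/def2-SVP, 39.4 kcal/mol at B3LYP/6-31G(d), 45.0 kcal/mol at M06-2X/6-31G(d), 44.3 kcal/mol at M06-2X/def2-TZVP and 47.2 kcal/mol at ωB97M-V/def2-TZVP.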